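What barrier does the step `C[C:3](C)=[N+:7]([C:9]#N)[CH2-:1]>>C[C:3](C)=[N:7][CH2:1][C:9]#N` have in two kinds of calculation, and what does that tell me about a next step of its kind?

C1-C9 has to form and N7-C9 has to break. What changes in this step is this: a carbon-carbon bond forms and a carbon-nitrogen bond breaks; the class of this step holds steps that start from one molecule, taken from a public data set and computed anew, that share one pattern of such changes with it. The sorting looks at the changing bonds and at which of them share an atom, at nothing beyond in the molecule; the members hold up to 10 non-hydrogen atoms.

Start with the reactant as drawn, a small open-chain molecule that carries two formal charges of opposite sign on neighbouring atoms. N7 holds the positive charge and has three neighbours: C3 through a double bond, and C1 and C9 through single bonds. C1 is a methylene end with two hydrogens, and it holds the negative charge. C3 bears two methyl groups and no hydrogen. C9 is the carbon of a cyano group, joined by its triple bond to a nitrogen that carries no label. C1 and C9 are each bonded to N7 and have no bond to each other, and C9 is the atom that the two changing bonds share. The cyano group therefore passes from N7 to the adjacent carbon C1. The product is a neutral molecule with no formal charges. New in it is the C1-C9 bond: C1 now bears N7, the cyano carbon and its two hydrogens, and N7 has two neighbours.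

Barriers from the minimum at the reactant end of the path, in electronic energy, in the gas phase, on geometries optimised at B3LYP-D3(BJ)/def2-SVP. From B3LYP-D3(BJ)/def2-SVP to ωB97M-V/def2-TZVP this step's barrier goes from 24.6 kcal/mol to 24.8 kcal/mol: by +0.2 kcal/mol. Eight of ten of the 155 steps of its class computed alike show a move between -5.1 kcal/mol and +6.3 kcal/mol, with a median of +0.3 kcal/mol: this step lies inside that span. The class's median move is small, +0.3 kcal/mol, so it is the allowance that counts; what carries over to a next step computed alike is the barrier at B3LYP-D3(BJ)/def2-SVP plus the class's median, with an allowance of 6.0 kcal/mol, as an estimate of the barrier at ωB97M-V/def2-TZVP: it held in eight of ten or more of these steps. Left as it stands, this step's 24.6 kcal/mol at B3LYP-D3(BJ)/def2-SVP lies 0.2 kcal/mol from its barrier at ωB97M-V/def2-TZVP; with the median added the sum reads 24.9 kcal/mol and misses by 0.1 kcal/mol: within the allowance. This step belongs to the 155 steps counted.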